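How high is the barrier when acetate helps this hydroxyl group pick up an acetyl group, and where does the proton sit at the top?

Let us begin with the drawn structures, because everything can be read from them: `[C@@H]([C@H](C(N1CCC[C@@H]1c1cc(ccc1)Cl)=O)O)(C(NCc1cccs1)=O)[OH:4].n1(C)cc[n+:5]([C:3](=O)C)c1.O=[C:1](C)[O-:7]>>N1(C(=O)[C@@H]([C@@H]([O:4][C:3](=O)C)C(NCc2cccs2)=O)O)CCC[C@@H]1c1cc(Cl)ccc1.[OH:7][C:1](C)=O.n1(c[n:5]cc1)C`. On the left stand three partners. The substrate `C1N([C@H](CC1)c1cc(ccc1)Cl)C([C@H](O)[C@H](C(=O)NCc1cccs1)[OH:4])=O` carries two hydroxyl groups on neighbouring carbons, and the one that reacts is labelled O4-H4. The acetyl methylimidazolium `O=[C:3](C)[n+:5]1ccn(C)c1` has its acetyl carbon C3 bonded to the ring nitrogen N5, which bears the formal positive charge. The acetate `O=[C:1](C)[O-:7]` bears the formal negative charge on O7, which is bonded to C1. On the right, O4 carries the acetyl group, O7 carries the former H4, and N5 is a neutral ring nitrogen. Two bonds form, O4-C3 and H4-O7, and two break, C3-N5 and O4-H4.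

The change drawn is an acyl transfer from an acyl imidazolium ion to an alcohol, with a carboxylate taking the proton.

Before any numbers, consider a forecast. The forecaster was shown the structures, the changing bonds, the method and the questions, and no number. From the structures one would expect a tightly bound ion pair in the gas phase, and some of that attraction should be given up around C3. The forecaster reasoned that the acyl imidazolium would be a very reactive electrophile with an excellent neutral leaving group. It thought the neighbouring amide carbonyl and hydroxyl group would ease proton removal. It judged that the main cost would be bending the pair into the attack geometry and pyramidalizing C3. From these features it guessed a value for the barrier.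

The forecaster expected the proton to be in flight at the transition state. It reasoned that the developing bond to C3 would make O4 much more acidic. It argued that acetic acid would be the more stable proton holder once O4 was bonded to the acyl carbon. The proton should then lie somewhat past the midpoint, closer to O7 than to O4. The forecaster guessed a length for H4-O7 and another for O4-H4 from that reasoning.

Now for the calculation. The energies and geometries stem from a neural network potential named OrbMol v2. The potential aims to copy ωB97M-V/def2-TZVPD. A small network taught on related steps at the potential's target DFT level corrected the electronic energies. Gas-phase electronic energy is meant, counted from the path's first minimum; at the start of the path the molecules form one complex. GFN2-xTB gave the Wiberg bond orders.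

The step as a whole comes with a reaction energy of -10.2 kcal/mol from one end of the path to the other, the products lying together as one complex. For the height of the step, the computation yields an activation barrier of 5.4 kcal/mol. The blind forecast of 11.0 kcal/mol for the barrier was 5.6 kcal/mol too high. Only one starting arrangement and conformer of the partners was followed.

Look next at the heavy atoms around C3. The product has an O4-C3 length of 1.40 Å at the end of the path. The transition state shows O4-C3 of length 1.98 Å at the saddle point and a bond order of 0.33 for O4-C3. For the bond to the ring nitrogen, the reactant has a C3-N5 separation of 1.47 Å in the path's first minimum. The saddle point has C3-N5 measuring 1.51 Å at the saddle point and a bond order of 0.83 for C3-N5.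

Now to your second question, the proton. The reactant has O4-H4 at 1.02 Å at the start of the path. The transition state shows a bond order of 0.15 for O4-H4 at the saddle and O4-H4 measuring 1.47 Å in the transition structure. The forecast of 1.28 Å for O4-H4 turned out 0.19 Å too short.

Turn then to the acetate oxygen. The product has H4-O7 at 0.98 Å at the path's end. Within the acetate unit, the transition state shows a bond order of 1.26 for C1-O7 at the transition state. For the bond to the proton, that structure has a bond order of 0.68 for H4-O7 and H4-O7 measuring 1.04 Å in the transition structure. The forecast of 1.15 Å for H4-O7 ended up 0.11 Å too long. Zero-point energy is left out of the electronic energies, and a hydrogen moves in this step. The drawing leaves out a hydrogen bond from a hydroxyl hydrogen that stays on its atom to an oxygen (one bond from C1), present at all three points. The drawing leaves out a hydrogen bond from a hydrogen on nitrogen of the substrate that stays on its atom to a carboxylate oxygen of the acetate (one bond from C1), present at the start and at the saddle point. At the end of this path the imidazole has left the carbon; a shallow tetrahedral adduct on the way is not ruled out at the reference level.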